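The forecaster could see two drawn molecules, the product, the bonds that change, and the method to be applied. It could see no energy, no distance and no bond order. The whole reaction, with labels on the reacting atoms, is `Cl/[CH:8]=[CH:9]/[CH:3]=[CH2:1].O=C/[CH:6]=[CH:4]/c1ccco1>>O=C[C@@H:6]1[CH2:1][CH:3]=[CH:9][C@H:8](Cl)[C@H:4]1c1ccco1`.

What do the drawings alone say? To name the two molecules, partner A is `[CH2:1]=[CH:3]/[CH:9]=[CH:8]/Cl`, which bears C1, C3, C8 and C9, and partner B is `O=C/[CH:6]=[CH:4]/c1ccco1`, which bears C4 and C6. In partner A the chlorine stands on C8 and the chain runs over C9 and C3 to the methylene end C1. In partner B the aldehyde group hangs on C6 and the furyl ring on C4. The product is a six-membered carbon ring. C1-C6 forms and C8-C4 forms. C3-C9 rises to a double bond, while C1-C3, C9-C8 and C6-C4 each become a single bond in the drawn product. At the saddle point the reacting atoms form a ring of six, and the arrangement is endo, with the aldehyde carbonyl group s-cis to the C6-C4 double bond.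

Which of the two new bonds did the forecaster think would be closer to finished? The forecaster reasoned that the aldehyde group pulls electrons out of the alkene of the enal, and mistakenly took this to make C6 the carbon most ready to bond to the other molecule, though that pull makes the far carbon, C4, the electrophilic one. It thought that C1 should be the better electron source of the chlorodiene, since the chlorine on C8 was thought to withdraw a little. The forecaster concluded that C1-C6 would be the shorter contact at the saddle point and that C8-C4 would be the longer one. It expected the nearness of the chlorine on C8 and the furyl ring on C4 to stretch C8-C4 further.

How high did it think the climb would be? The forecaster argued that the chlorine and the furyl ring should both make the pair less reactive and raise the cost of bending the partners into shape. It expected a barrier above that of strongly activated pairs.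

Where on the path did it place the saddle point? The forecaster judged that both new bonds would still be well beyond their final lengths, with the carbons only partly pyramidal. It concluded that the transition state should be early.

Now the calculation, beginning with the geometry. The optimised saddle point has a single imaginary frequency of 478i cm-1, and the path runs in one stage.

How long is the contact at the methylene end? The saddle point shows C1-C6 at 2.17 Å at the transition state. On this distance, the forecast of 2.12 Å for C1-C6 was 0.05 Å too short, which counts as a hit.

And the contact at the chlorine-bearing carbon? There the structure has C8-C4 at 2.26 Å. The forecast of 2.52 Å for C8-C4 was 0.26 Å too long. For scale, the finished ring has C1-C6 at 1.55 Å at the product end of the path and C8-C4 at 1.55 Å.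

How far have the two bonds come in terms of bond order? A word on definitions belongs here: by bond order is meant the Wiberg bond order in the IAO basis, by charge the IAO charge, at B3LYP-D3(BJ)/def2-SVP. By that count, the bond order of C1-C6 at the transition state, 0.39, and that of C8-C4, 0.35, are about the same. Along the way to the product, C1-C6 has covered 40% of the way to its product bond order at the transition state, and C8-C4 has covered 36% of the way to its product bond order. The motion across the saddle point involves both contacts: C1-C6 makes up 51% of the stretching of the two forming bonds in the imaginary mode. Within the old framework, the calculation finds a C3-C9 bond order of 1.41 at the transition state and a C6-C4 bond order of 1.34.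

Does charge pass between the partners? In the computed structure partner A has given up 0.07 e of charge at the transition state. Among the frontier orbitals, the gap from the HOMO of partner B to the LUMO of partner A at B3LYP-D3(BJ)/def2-SVP, 5.1 eV, is larger than the gap from the HOMO of partner A to the LUMO of partner B at B3LYP-D3(BJ)/def2-SVP, 4.2 eV.

What does this say about the position of the saddle point? Averaged over both contacts, the two forming bonds have made 38% of their change in bond order on average at the transition state. As to the place on the path, the blind forecast that the transition state would be early holds: this is an early transition state.

What remains is the energy. The convention is this: the level is ωB97M-V/def2-TZVP//B3LYP-D3(BJ)/def2-SVP in the gas phase and the energies are given in electronic energy, unless something else is named; a barrier is counted from the separated molecules. Ring closure comes with a -40.9 kcal/mol reaction energy in electronic energy between the separate, relaxed molecules of the two sides at ωB97M-V/def2-TZVP//B3LYP-D3(BJ)/def2-SVP in the gas phase. The climb to the saddle point is a barrier in electronic energy above the separated molecules at ωB97M-V/def2-TZVP//B3LYP-D3(BJ)/def2-SVP in the gas phase that comes to 18.3 kcal/mol. Regarding that height, the blind forecast of 18.5 kcal/mol for the barrier in electronic energy above the separated molecules at ωB97M-V/def2-TZVP//B3LYP-D3(BJ)/def2-SVP in the gas phase was 0.2 kcal/mol too high, which counts as a hit.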